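Notes to self on this step, bonds first. In `CCC[C:7]#[N+:6][N-:3][C:5](C(C)(C)C)=[O:8]>>CCC[c:7]1[n:6][n:3][c:5](C(C)(C)C)[o:8]1` the one bond that has to be made is C7-O8, and no bond is drawn as breaking. The bond orders are of Wiberg's kind, in the IAO basis.

Reading the reactant from the left: a propyl chain stands on C7, and C7 is triple-bonded to N6. N6 carries the formal plus charge, and N3 next to it carries the formal minus charge. N3 is joined to C5, the carbonyl carbon, which holds O8 by a double bond and also bears a tert-butyl group. The atoms therefore run in a chain C7, N6, N3, C5, O8, and joining the two ends of that chain closes a ring.

The product has a five-membered ring. In it O8 stands between C5 and C7, while N6 and N3 stand side by side. Both formal charges are gone from the drawing. Written with localised bonds, the ring has a double bond at C7-N6, a double bond at N3-C5 and a single bond at C5-O8. N3-C5 rises to a double bond, and C5-O8 drops to a single bond. The propyl chain stays on C7 and the tert-butyl group stays on C5. No hydrogen moves in the drawing, and nothing is lost or added: the two sides hold the same atoms.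

The step drawn here, read from left to right, is a ring closure of an N-acyl nitrile imine to a 1,3,4-oxadiazole.

Unless the sentence names something else, read every energy as electronic energy at B3LYP-D3(BJ)/def2-SVP in the gas phase and every barrier as measured from the minimum at the reactant end of the path.

For C7 and O8, once 3% of the stretch of the path in which the bonds change lies behind, the electronic energy at B3LYP-D3(BJ)/def2-SVP in the gas phase has come to 6.6 kcal/mol above the minimum at the reactant end of the path; C7-O8 measures 2.56 Å (bond order 0.11).

Where does the transition state lie? The transition state is reached at 28% of the stretch of the path in which the bonds change.

How high does the climb go? The calculation finds a 7.6 kcal/mol barrier above the minimum at the reactant end of the path, in electronic energy at B3LYP-D3(BJ)/def2-SVP in the gas phase. Beside it stands a 5.5 kcal/mol barrier above the minimum at the reactant end of the path, in electronic energy at ωB97M-V/def2-TZVP//B3LYP-D3(BJ)/def2-SVP in the gas phase.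

How far has the bond change come at that saddle point? Judged by how far the bond change has come at the transition state, 16% (under 40% early, over 60% late), the transition state is early; the per cent of the stretch says where it lies on the way, which is another measure.

At what point of the stretch does the new bond reach its midway mark? C7-O8 is half changed at 62% of the stretch of the path in which the bonds change. Along the path the bonds change in one stage.

Back at C7 and O8, once 76% of the stretch of the path in which the bonds change lies behind, the electronic energy at B3LYP-D3(BJ)/def2-SVP in the gas phase has come to 5.6 kcal/mol below the minimum at the reactant end of the path; C7-O8 measures 1.73 Å (bond order 0.74). The point at 76% of that stretch is not the path's end: its energy stands 24.5 kcal/mol above the minimum at the product end of the path. For the whole step, the calculation arrives at a reaction energy that comes to -30.1 kcal/mol between the minima at the two ends of the path, in electronic energy at B3LYP-D3(BJ)/def2-SVP in the gas phase. With the geometries unchanged, a better level, ωB97M-V/def2-TZVP, gives this step a reaction energy of -39.6 kcal/mol.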